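In the nitrile ylide `[CH:6]#[N+:5][CH2-:7]`, C6 carries one hydrogen and a triple bond to N5, the atom with the formal positive charge, and C7 is a methylene end with the formal negative charge. In the alkyne `C[C:4]#[C:1]c1cccc(F)c1`, the triple bond joins C4, which carries a methyl group, to C1, which carries a phenyl ring with fluorine in the meta position. The right side of the arrow holds one molecule, `C[C:4]1=[C:1](c2cccc(F)c2)[CH2:7][N:5]=[CH:6]1`, a five-membered ring with one nitrogen and with no formal charges. As drawn, from left to right, this step is a 1,3-dipolar cycloaddition of a nitrile ylide to an alkyne. Two bonds are new on the product side, C6-C4 and C7-C1, and no bond of the reactants breaks as drawn. Each new bond joins one end of the ylide to one end of the alkyne: C6, with its hydrogen, meets the methyl-bearing C4, and the methylene carbon C7 meets the aryl-bearing C1. In the product, C4-C1 is drawn as a ring double bond, and C6 has a double bond to N5.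
Reaction energies are differences between the separate, relaxed molecules of the two sides; both levels are run on one set of geometries, from B3LYP-D3(BJ)/def2-SVP; the energies are electronic, in the gas phase. This step's reaction energy reads -89.8 kcal/mol at B3LYP-D3(BJ)/def2-SVP and -84.6 kcal/mol at B3LYP-D3(BJ)/def2-TZVP, a shift of +5.2 kcal/mol. In this class, with 296 steps counted, the shift has its median at +5.6 kcal/mol; +5.1 kcal/mol to +6.4 kcal/mol holds eight of ten; this step, one of those counted, lies inside that span. With a further step of this class in hand, the estimate of the reaction energy at B3LYP-D3(BJ)/def2-TZVP is the value at B3LYP-D3(BJ)/def2-SVP plus 5.6 kcal/mol, with a margin of 0.8 kcal/mol, as far as that span reaches from the median; the margin tells how well the one level can stand in for the other in this class, not how accurate either is. This step by the rule: -89.8 kcal/mol plus 5.6 kcal/mol comes to -84.2 kcal/mol; the value computed at B3LYP-D3(BJ)/def2-TZVP is -84.6 kcal/mol, a gap of 0.4 kcal/mol, inside the margin. This step's reaction energy is better taken from ωB97M-V/def2-TZVP, which on the same geometries gives -93.1 kcal/mol.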